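Which atoms make up the ring in which the bonds change? The step to be examined is `CS[c:5]1o[cH:2][cH:3][cH:9]1.N#Cc1cccc([CH:7]=[O:8])c1>>CS[C@:5]12O[C@H:2]([CH:3]=[CH:9]1)[C@H:7](c1cccc(C#N)c1)[O:8]2`. The step drawn here, read from left to right, is a hetero-Diels-Alder reaction of a diene with a heterodienophile. At the saddle point the reacting atoms form a ring of six atoms, C2, C3, C9, C5, O8 and C7, and the transition state is endo.

What has to change around that ring? C2-C7 forms and C5-O8 forms. C7-O8 drops to a single bond, C2-C3 drops to a single bond, C9-C5 drops to a single bond, and C3-C9 rises to a double bond. The methylthio group stays on C5, and the cyano group stays on its benzene ring. All of this can be read from the drawing. What the drawing leaves open is how high the saddle point lies, and how far that height differs from level to level.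

Before any height is accepted, where do the structures come from? The saddle point and the minima on both sides were optimised at B3LYP-D3(BJ)/def2-SVP, and each other level named below is a single point on those geometries. Unless the sentence names something else, read every energy as electronic energy at B3LYP-D3(BJ)/def2-SVP in the gas phase and every barrier as measured from the separated molecules.

So what does the geometry's own level say? The calculation gives a barrier of 18.0 kcal/mol at B3LYP-D3(BJ)/def2-SVP in the gas phase, in electronic energy, above the separated molecules. Across the whole step there stands a 7.2 kcal/mol reaction energy at B3LYP-D3(BJ)/def2-SVP in the gas phase, in electronic energy, between the separate, relaxed molecules of the two sides.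

Can that barrier be taken at face value, or does it depend on the level? The first level to test is B3LYP/def2-SVP, which uses the same basis set. For the saddle point, this test yields a barrier of 26.9 kcal/mol at B3LYP/def2-SVP//B3LYP-D3(BJ)/def2-SVP in the gas phase, in electronic energy, above the separated molecules. For the whole step it yields a 16.0 kcal/mol reaction energy at B3LYP/def2-SVP//B3LYP-D3(BJ)/def2-SVP in the gas phase, in electronic energy, between the separate, relaxed molecules of the two sides. And the shift? Set against B3LYP-D3(BJ)/def2-SVP, B3LYP/def2-SVP//B3LYP-D3(BJ)/def2-SVP raises the barrier, counted from the separated molecules, by 8.9 kcal/mol; both barriers are in electronic energy in the gas phase.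

What happens when the basis set is the thing exchanged? The next test is B3LYP-D3(BJ)/6-31G(d). Its figure for the saddle point is a barrier of 17.2 kcal/mol at B3LYP-D3(BJ)/6-31G(d)//B3LYP-D3(BJ)/def2-SVP in the gas phase, in electronic energy, above the separated molecules, and for the whole step it is a 5.7 kcal/mol reaction energy at B3LYP-D3(BJ)/6-31G(d)//B3LYP-D3(BJ)/def2-SVP in the gas phase, in electronic energy, between the separate, relaxed molecules of the two sides. Here too the shift has to be stated: set against B3LYP-D3(BJ)/def2-SVP, B3LYP-D3(BJ)/6-31G(d)//B3LYP-D3(BJ)/def2-SVP moves the barrier, counted from the separated molecules, by 0.8 kcal/mol: the two values count as about the same; both barriers are in electronic energy in the gas phase.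

One test remains, and it exchanges both functional and basis set: ωB97X-D/def2-TZVP. The saddle point now stands at a barrier of 22.6 kcal/mol at ωB97X-D/def2-TZVP//B3LYP-D3(BJ)/def2-SVP in the gas phase, in electronic energy, above the separated molecules. The whole step comes to a 6.9 kcal/mol reaction energy at ωB97X-D/def2-TZVP//B3LYP-D3(BJ)/def2-SVP in the gas phase, in electronic energy, between the separate, relaxed molecules of the two sides. How large is the last shift? Set against B3LYP-D3(BJ)/def2-SVP, ωB97X-D/def2-TZVP//B3LYP-D3(BJ)/def2-SVP raises the barrier, counted from the separated molecules, by 4.6 kcal/mol; both barriers are in electronic energy in the gas phase.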